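I start with what is drawn. The 4-fluorophenyl member runs `C=C/[CH:5]=[CH:2]\[CH:7]=[CH:6]/[CH2:3]c1ccc(F)cc1>>C=C[CH2:5]/[CH:2]=[CH:7]\[CH:6]=[CH:3]\c1ccc(F)cc1`. C3 carries H3, a second hydrogen and the 4-fluorophenyl ring. At the other end of the chain, C5 carries a vinyl group. The cyclobutyl member runs `C=C/[CH:5]=[CH:2]\[CH:7]=[CH:6]/[CH2:3]C1CCC1>>C=C[CH2:5]/[CH:2]=[CH:7]\[CH:6]=[CH:3]\C1CCC1`. The cyclobutyl group is a four-membered carbon ring. C3 carries it in place of the aryl ring, and the chain stays as it was.

What must happen? H3-C3 breaks. H3-C5 forms. H3 travels from one end of the five-carbon stretch C3, C6, C7, C2, C5 to the other. C6-C7 drops to a single bond. C2-C5 drops to a single bond. C3-C6 rises to a double bond. C7-C2 rises to a double bond.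

The one group that varies sits on C3. Its bond to H3 breaks, so the change stands right on a reacting atom.

The forecaster reasoned that the aryl ring would spread the density developing on C3. It reasoned that this should lower the transition state. The forecaster thought a cyclobutyl group would help C3 far less. It argued that charge and spin would be spread over five carbons, which should moderate the benzylic help. The forecaster expected the aryl member to have the lower barrier. It also guessed the width of the gap.

Now the energies. Unless something else is named, barriers are counted from the reactant at its lowest located minimum and given in electronic energy, in the gas phase, at ωB97M-V/def2-TZVP//B3LYP-D3(BJ)/def2-SVP. The blind forecast that the 4-fluorophenyl member would have the lower barrier holds: the barrier in electronic energy above the reactant at its lowest located minimum at ωB97M-V/def2-TZVP//B3LYP-D3(BJ)/def2-SVP in the gas phase for the 4-fluorophenyl member, 39.0 kcal/mol, is lower than that for the cyclobutyl member, 41.9 kcal/mol. On to the gap itself. The blind forecast of 3.0 kcal/mol for the gap by which the 4-fluorophenyl member would lie below the other, both barriers taken in electronic energy above the reactant at its lowest located minimum at ωB97M-V/def2-TZVP//B3LYP-D3(BJ)/def2-SVP in the gas phase, came out 0.1 kcal/mol too large, which counts as a hit. In the calculation, the barrier in electronic energy above the reactant at its lowest located minimum at ωB97M-V/def2-TZVP//B3LYP-D3(BJ)/def2-SVP in the gas phase of the 4-fluorophenyl member lies 2.9 kcal/mol below that of the cyclobutyl member.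

Now each saddle point. The group sits on C3. I ask about H3-C3 next, then H3-C5. I look at the computed saddle point of the 4-fluorophenyl member. H3-C3 at the transition state of the 4-fluorophenyl member, 1.42 Å, is shorter than H3-C5, 1.48 Å. I turn to the cyclobutyl member. H3-C3 at the transition state of the cyclobutyl member, 1.43 Å, is shorter than H3-C5, 1.49 Å.

How far have the bonds come in each? By bond order is meant the Wiberg bond order in the IAO basis, at B3LYP-D3(BJ)/def2-SVP. The two members are about the same in the H3-C5 distance, the H3-C3 distance, the mean share of their change in bond order that the two forming and breaking bonds have made and the synchronicity, all at the transition state. Where on the path does each saddle point stand? The transition state is central in both members.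

Where does the step end? The reaction energy in electronic energy between the reactant and the product, each at its lowest located minimum at ωB97M-V/def2-TZVP//B3LYP-D3(BJ)/def2-SVP in the gas phase for the 4-fluorophenyl member, 0.5 kcal/mol, is lower than that for the cyclobutyl member, 2.6 kcal/mol.

One last pair of barriers remains. The barrier in electronic energy above the reactant at its lowest located minimum at B3LYP-D3(BJ)/def2-SVP in the gas phase for the 4-fluorophenyl member, 35.9 kcal/mol, is lower than that for the cyclobutyl member, 39.7 kcal/mol.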